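A: Look at `C/[CH:3]=[CH:5]\[CH2:4][O:7]/[CH:9]=[CH:6]/CO>>C[C@H:3]([CH:5]=[CH2:4])[C@H:6](CO)[CH:9]=[O:7]`: C6-C3 has to form and O7-C4 has to break.

B: Where do those atoms sit in the reactant?

A: Read along the chain from the methyl group. C3 carries that methyl group and is double-bonded to C5, C5 is joined to the methylene carbon C4, C4 to O7, O7 to C9, and C9 is double-bonded to C6, which carries the hydroxymethyl group. The reactant is an allyl vinyl ether, with C3 and C6 at the two ends of a run of six atoms.

B: So the new bond joins the two ends of that run, and the old one is cut in its middle?

A: Yes. C9-O7 rises to a double bond, so C9 and O7 make an aldehyde group. C4-C5 rises to a double bond, so C4 becomes a terminal methylene carbon of a vinyl group.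

B: And the two double bonds of the reactant?

A: C5-C3 drops to a single bond. C6-C9 drops to a single bond. Each double bond has shifted by one position along the run, and all six changes belong to one step.

B: What does the product look like at C3 and C6?

A: They are neighbours now, and each is a stereocentre as drawn: C3 bears the methyl and vinyl groups, C6 the hydroxymethyl and aldehyde groups. Neither drawn structure holds a ring.

B: And at the saddle point?

A: There the six reacting atoms form a ring, in a boat.

B: How high is the barrier of this step?

A: Energies are electronic, at B3LYP-D3(BJ)/def2-SVP; the barrier is counted from the minimum at the reactant end of the path; each number in a solvent rests on single points at the gas-phase geometries and is set against the gas phase; 0.5 kcal/mol or less counts as about the same. The calculation gives this step a barrier of 31.6 kcal/mol in the gas phase.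

B: Acetonitrile lowers the barrier by 1.7 kcal/mol in the conductor-like model and lowers it by 1.0 kcal/mol in SMD.

A: Toluene lowers the barrier by 0.9 kcal/mol in the conductor-like model and lowers it by 0.4 kcal/mol in SMD: the second counts as about the same as in the gas phase.

B: Acetonitrile leaves the barrier 0.8 kcal/mol below where toluene leaves it, both in the conductor-like model.

A: Charges are IAO charges. The labelled atoms as drawn are C3, C5, C4, O7, C9 and C6, and at them C6-C3 forms, O7-C4 breaks, C9-O7 rises to a double bond, C4-C5 rises to a double bond, C6-C9 drops to a single bond and C5-C3 drops to a single bond.

B: The labelled atoms bear 0.18 e more charge, whatever its sign, at the transition state than at the reactant end of the path. Of every 100 steps computed alike whose labelled atoms bear over 0.10 e more charge, signs aside, at the transition state, acetonitrile in the conductor-like model lowers the barrier in 64, leaves it about the same in 20 and raises it in 16: this step is one of the 64 with the lower barrier; in SMD acetonitrile lowers this step's barrier.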